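Which bonds have to be made and which broken in `N#CC[N:6]=[N+:3]=[N-:2].C[C:4]#[C:9]CO>>C[c:4]1[n:6](CC#N)[n:3][n:2][c:9]1CO`, with N6-C4 and N2-C9 as the pairs to look at?

The step drawn here, read from left to right, is a 1,3-dipolar cycloaddition of an azide to an alkyne.

What are the two molecules on the left? The azide is cyanomethyl azide, a chain of three nitrogens, N6, N3 and N2, with the cyanomethyl group on N6. As drawn, N3 bears a plus charge and N2 a minus charge. The alkyne is a chain of four carbons with a hydroxyl group at one end: C4 carries a methyl group and C9 a hydroxymethyl group.

What stands on the right? One molecule, a triazole: a ring of five atoms, two carbons and three nitrogens, with no formal charge drawn on any of them.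

Which bonds are new? N6-C4 forms and N2-C9 forms, and each joins an end of the azide chain to a carbon of the alkyne. The methyl-bearing carbon is bonded to the nitrogen with the cyanomethyl group, and the hydroxymethyl-bearing carbon to the terminal nitrogen, which carries no group.

Which bonds are gone? No pair of atoms bonded on the left is parted on the right, so no bond breaks outright. C4-C9, triple in the alkyne, is a ring bond of the triazole; N6-N3 and N3-N2, double in the azide, are ring bonds as well.

Throughout this class two molecules become one; energies, geometries and harmonic frequencies alike come from B3LYP-D3(BJ)/def2-SVP, gas phase; both reaction energies are differences between the separate, relaxed molecules of the two sides, product side less reactant side; free energies are for ideal gases at 298.15 K, each species at 1 atm.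

This step's reaction energy: -76.1 kcal/mol in electronic energy, -56.2 kcal/mol in free energy; the correction is +19.9 kcal/mol.

Two molecules end as one, so free motion has turned into vibration: the entropy term alone comes to +16.5 kcal/mol; the remaining +3.4 kcal/mol of the correction comes from zero-point energy and thermal enthalpy.

Over 22,021 computed steps of every class in which two molecules become one (up to 28 non-hydrogen atoms), the median correction is +18.1 kcal/mol, four in five from +16.1 kcal/mol to +19.7 kcal/mol; for a similar step of a class not counted here: add 18.1 kcal/mol to its electronic reaction energy; margin 2.0 kcal/mol. The margin is too narrow for some kinds of joining, though, whose correction is only about 15 kcal/mol.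

The 427 steps counted for this class have their median correction at +18.3 kcal/mol, and four in five of the corrections lie between +16.9 kcal/mol and +19.8 kcal/mol; the step told here stands over that range.

With the class known, add 18.3 kcal/mol to a further step's electronic reaction energy to get the one in free energy, with a margin of 1.5 kcal/mol, as far as that range reaches from the median; neither margin says how accurate a reaction energy is at this level: each measures the spread of the correction.

For this step the count of molecules alone leads to -58.0 kcal/mol, the calculation to -56.2 kcal/mol: a gap of 1.8 kcal/mol, inside the count's margin of 2.0 kcal/mol.

With the class's median instead, -76.1 kcal/mol plus 18.3 kcal/mol makes -57.8 kcal/mol, 1.6 kcal/mol away from the computed -56.2 kcal/mol, outside the class's margin of 1.5 kcal/mol; of the two the class's rule lands nearer.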